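In `C[Si](C)(C)[c:7]1c(=O)o[cH:2][cH:9][cH:3]1.FC(F)[C:6]#[CH:5]>>C[Si](C)(C)[C@@:7]12C(=O)O[C@@H:2]([CH:9]=[CH:3]1)[CH:5]=[C:6]2C(F)F`, which bonds have to be made and broken, and what does the barrier come to?

The step drawn here, read from left to right, is a Diels-Alder reaction of a 2-pyrone with an alkyne.

Two bonds have to be made, C7-C6 and C2-C5, and the drawn structures show none that breaks outright. Each new bond joins a carbon of the pyrone to a carbon of the alkyne. The remaining changes are changes of bond order. C7-C3 drops to a single bond. C9-C2 drops to a single bond. C3-C9 rises to a double bond. C6-C5 drops to a double bond.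

Now look at the two molecules. The pyrone `C[Si](C)(C)[c:7]1[cH:3][cH:9][cH:2]oc1=O` is a six-membered ring of five carbons and one oxygen, and one of those carbons is a carbonyl carbon. C7 stands next to the carbonyl carbon and bears a trimethylsilyl group. C3 and C9 each bear a hydrogen. C2 also bears a hydrogen, and it is the ring carbon bonded to the ring oxygen. C7 and C2 are the two ends of the four-carbon stretch C7, C3, C9, C2. The alkyne `[CH:5]#[C:6]C(F)F` has three carbons: C5 is its terminal carbon and bears a hydrogen, and C6 is the inner alkyne carbon and bears a difluoromethyl group.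

In the product `C[Si](C)(C)[C@@:7]12[CH:3]=[CH:9][C@@H:2]([CH:5]=[C:6]1C(F)F)OC2=O`, a new two-carbon bridge of C5 and C6 spans the old ring between C7 and C2. C7 now bears the silicon, the carbonyl carbon, C3 and C6. C2 now bears its hydrogen, the ring oxygen, C9 and C5.

Barriers from the separated molecules, in electronic energy, in the gas phase, on geometries optimised at B3LYP-D3(BJ)/def2-SVP.

16.1 kcal/mol at B3LYP-D3(BJ)/def2-SVP, 21.3 kcal/mol at B3LYP-D3(BJ)/def2-TZVP: this step's barrier moves by +5.2 kcal/mol between the two.

In its class, 77 steps computed alike, the same change comes to +3.7 kcal/mol in the median and to between +3.1 kcal/mol and +4.6 kcal/mol in eight of ten: this step lies over the upper end of that span.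

The barrier at B3LYP-D3(BJ)/def2-SVP with the class's median added came within 0.9 kcal/mol of the barrier at B3LYP-D3(BJ)/def2-TZVP in eight of ten or more of these steps: allow for as much on a next step of the class.

For this step the sum did not come within the allowance: 19.8 kcal/mol, 1.5 kcal/mol from its barrier at B3LYP-D3(BJ)/def2-TZVP; taken as it is, the barrier at B3LYP-D3(BJ)/def2-SVP misses that at B3LYP-D3(BJ)/def2-TZVP by 5.2 kcal/mol; this step is itself among the 77 steps counted.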